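Come to the board and read this reaction with me: `[CH2:2]=[O+:5][O-:9].CS[C:4](C)=[CH2:3]>>CS[C@@:4]1(C)[CH2:2][O:5][O:9][CH2:3]1`. The forecaster thought of a very reactive dipole on seeing it. The step drawn here, read from left to right, is a 1,3-dipolar cycloaddition of a carbonyl oxide to an alkene. Partner A is `[CH2:2]=[O+:5][O-:9]`, which bears C2, O5 and O9, and partner B is `[CH2:3]=[C:4](C)SC`, which bears C3 and C4.

Now read the drawing with your own eyes, and take your time over it. In partner A, O5 stands in the middle of the chain, with C2 at one end and O9 at the other. In partner B, C4 carries a methylthio group and a methyl group, while C3 is a bare methylene end. What has to happen to these atoms? Two bonds have to form, C2-C4 and O9-C3. The C2-O5 bond drops to a single bond, and C4-C3 drops to a single bond as well. Look at the right-hand side and count the ring: it has five members, and two oxygen atoms sit side by side in it. The methylthio and methyl groups end up together on one ring carbon.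

How high should the climb be? The forecaster reasoned that this step should release a great deal of energy and should come easily. The forecaster argued that the sulfur and methyl groups should make partner B more nucleophilic and should lower the barrier further. The forecaster expected the two groups on C4 to add some cost back. And what shape should the transition state have? The forecaster reasoned that C4 would be the harder carbon to reach and that C2-C4 should therefore stay long. The forecaster expected O9-C3 to form more tightly at the open end, C3. The forecaster concluded that so much released energy should make the transition state early, with both forming bonds long. Write those expectations in your margin, and let us go to the calculation.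

Start with the height of the climb. Unless something else is named, an energy here is an electronic energy at ωB97M-V/def2-TZVP on geometries from B3LYP-D3(BJ)/def2-SVP in the gas phase, and a barrier is counted from the complex of the two partners. For this step, the barrier in electronic energy above the complex of the two partners in the gas phase, always with the saddle point and the minima on both sides as optimised at B3LYP-D3(BJ)/def2-SVP, comes to 8.4 kcal/mol at B3LYP-D3(BJ)/def2-SVP, 9.1 kcal/mol at B3LYP-D3(BJ)/def2-TZVP, 9.3 kcal/mol at M06-2X/6-311+G(d,p), 8.8 kcal/mol at M06-2X/6-31G(d) and 9.3 kcal/mol at ωB97M-V/def2-TZVP. The blind forecast of 8.0 kcal/mol for the barrier in electronic energy above the complex of the two partners at ωB97M-V/def2-TZVP//B3LYP-D3(BJ)/def2-SVP in the gas phase was 1.3 kcal/mol too low, which counts as a hit.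

And how far down does the path end? Past the saddle point comes a reaction energy in electronic energy between the minima at the two ends of the path at ωB97M-V/def2-TZVP//B3LYP-D3(BJ)/def2-SVP in the gas phase that comes to -58.4 kcal/mol.

Now look at the frontier orbitals of the two molecules. Partner A brings the HOMO of partner A at -6.7 eV at B3LYP-D3(BJ)/def2-SVP and the LUMO of partner A at -2.6 eV at B3LYP-D3(BJ)/def2-SVP. Partner B brings the HOMO of partner B at -5.8 eV at B3LYP-D3(BJ)/def2-SVP and the LUMO of partner B at 0.4 eV at B3LYP-D3(BJ)/def2-SVP. Which pairing is the closer one? The gap from the HOMO of partner B to the LUMO of partner A at B3LYP-D3(BJ)/def2-SVP, 3.2 eV, is smaller than the gap from the HOMO of partner A to the LUMO of partner B at B3LYP-D3(BJ)/def2-SVP, 7.1 eV.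

Has any charge moved by the time you reach the saddle point? Fix your terms for this part: bond orders are Wiberg bond orders in the IAO basis and charges are IAO charges, at B3LYP-D3(BJ)/def2-SVP. Partner B has given up 0.08 e of charge at the transition state, and partner A has taken up 0.08 e of charge at the transition state. Go through the atoms one at a time, starting on partner B. C3 goes from a charge of -0.35 e on C3 at the reactant end of the path to a charge of -0.23 e on C3 at the transition state. C4 goes from a charge of -0.08 e on C4 at the reactant end of the path to a charge of -0.11 e on C4 at the transition state. Then cross to partner A. O9 goes from a charge of -0.44 e on O9 at the reactant end of the path to a charge of -0.39 e on O9 at the transition state. C2 goes from a charge of 0.02 e on C2 at the reactant end of the path to a charge of 0.00 e on C2 at the transition state.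

Now the distances, the part you can picture. In the optimised saddle point you find C2-C4 at 2.35 Å. The forecast of 2.50 Å for C2-C4 was 0.15 Å too long, which counts as a hit. The other forming bond comes in with O9-C3 at 2.28 Å. The forecast of 2.10 Å for O9-C3 was 0.18 Å too short. For scale, the ring in the computed product has C2-C4 at 1.55 Å at the product end of the path and O9-C3 at 1.41 Å.

How far have the bonds come, then, when you count in bond order? The saddle point carries a C2-C4 bond order of 0.26 at the transition state and an O9-C3 bond order of 0.25. The two bonds drawn double on the left stand at a C2-O5 bond order of 1.39 and a C4-C3 bond order of 1.60. C2-C4 stands at 26% of its change in bond order, and O9-C3 stands at 25% of its change in bond order. On average the two forming bonds stand at 26% of their change in bond order. The calculation assigns a synchronicity of 0.98 at the transition state. The path runs in one stage.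

So where on the path does the saddle point lie? The blind forecast that the transition state would be early holds: the saddle point is early.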